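What could the forecaster see? It had the structures, the bonds that change, the level and the medium, and no number from the calculation. The step as drawn is `CC(=O)O[C:3]([CH:1]=[CH2:8])=[CH2:6].O=C[C:5](F)=[CH2:4]>>CC(=O)O[C:3]1=[CH:1][CH2:8][C@:5](F)(C=O)[CH2:4][CH2:6]1`.

The step drawn here, read from left to right, is a Diels-Alder reaction.

Partner A is `[CH2:8]=[CH:1][C:3](=[CH2:6])OC(C)=O`, which bears C1, C3, C6 and C8, and partner B is `[CH2:4]=[C:5](F)C=O`, which bears C4 and C5. Two bonds form, C8-C5 and C6-C4, and a ring of six atoms closes. C1-C3 rises to a double bond, while C8-C1, C3-C6 and C5-C4 each drop to a single bond. The ester oxygen stands on C3, and C5 bears the fluorine and the formyl group. What, then, had to be reasoned out? Three things remain open: the lengths of the new bonds at the transition state, the place of that point on the path, and the barrier.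

The forecaster reasoned that the ester oxygen would concentrate electron density on its neighbouring terminus C6. It reasoned that the aldehyde would leave C4 as the electron-poor site of partner B. The forecaster concluded that C6 and C4 would be the matched pairing and that C6-C4 should be the shorter new bond at the transition state. C8-C5 was expected to stay clearly longer because C5 should be the less electrophilic carbon and should be burdened by its fluorine and carbonyl group. With one bond expected to be barely formed and the ring far from closed, the transition state should sit early on the path. The ester oxygen and the electron-poor partner should ease the addition. The fluorine on a reacting carbon and the quaternary centre being formed should add some cost. The forecaster inferred a figure for the barrier from that balance.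

What has to be known first is the geometry of the saddle point. The optimised structure has a C8-C5 distance of 2.61 Å at the transition state. The forecast of 2.60 Å for C8-C5 is 0.01 Å shorter than the calculated value and counts as a hit. What of the other new bond? The same structure has a C6-C4 distance of 2.03 Å. The forecast of 2.05 Å for C6-C4 is 0.02 Å longer than the calculated value and counts as a hit. How long do the two bonds end up? The product end of the path has a C8-C5 distance of 1.55 Å at the product end of the path and a C6-C4 distance of 1.54 Å.

Lengths alone do not measure how much of each bond exists, and that is a question for bond orders. The charges are IAO charges and the bond orders are of Wiberg's kind, in the IAO basis, at B3LYP-D3(BJ)/def2-SVP. The saddle point has C8-C5 with a bond order of 0.19 at the transition state and C6-C4 with a bond order of 0.49. Within partner A, the same point has C1-C3 with a bond order of 1.30, C8-C1 with a bond order of 1.61 and C3-C6 with a bond order of 1.39. Within partner B, it has C5-C4 with a bond order of 1.40. How far along are the two new bonds? C8-C5 has made 19% of its change in bond order, and C6-C4 has made 48% of its change in bond order. On average the two forming bonds stand at 34% of their change in bond order. The blind forecast that the transition state would be early holds: the saddle point is early.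

How much charge has crossed between the partners at that point? Partner A has given up 0.11 e of charge at the transition state, and partner B has taken up 0.11 e of charge at the transition state.

Energies are the remaining question, and their terms need fixing. Unless something else is named, an energy here is an electronic energy at ωB97M-V/def2-TZVP on geometries from B3LYP-D3(BJ)/def2-SVP in the gas phase and a barrier is counted from the separated molecules. For the step as a whole the calculation has a reaction energy that comes to -50.1 kcal/mol in electronic energy between the separate, relaxed molecules of the two sides at ωB97M-V/def2-TZVP//B3LYP-D3(BJ)/def2-SVP in the gas phase. What does it cost to reach the geometry of the saddle point, and what comes back from the contact of the partners? The 18.3 kcal/mol of electronic energy to distort partner A, the 9.0 kcal/mol of electronic energy to distort partner B and the electronic interaction energy of -18.8 kcal/mol between them add up to the barrier of 8.5 kcal/mol in electronic energy above the separated molecules at B3LYP-D3(BJ)/def2-SVP in the gas phase. And how high is the barrier under the convention stated above? The calculation arrives at a barrier that comes to 16.1 kcal/mol in electronic energy above the separated molecules at ωB97M-V/def2-TZVP//B3LYP-D3(BJ)/def2-SVP in the gas phase. The blind forecast of 16.5 kcal/mol for the barrier in electronic energy above the separated molecules at ωB97M-V/def2-TZVP//B3LYP-D3(BJ)/def2-SVP in the gas phase lies 0.4 kcal/mol over the calculated value and counts as a hit.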